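`C[C@:4](Oc1ccccc1)([N@@H+:7]1CC[C@H](N)[C@@H](O[C@H]2O[C@H](CN)[C@@H](O)[C@H](O)[C@H]2N)C[C@@H]1CN)[O-:11].[c:2]1(=[O:10])cccc[nH:3]1`

At the saddle point of the step below, which hydrogen, H7 or H3, stands closer to the oxygen that receives it?

The step as drawn is `C[C@:4](Oc1ccccc1)([N@@H+:7]1CC[C@H](N)[C@@H](O[C@H]2O[C@H](CN)[C@@H](O)[C@H](O)[C@H]2N)C[C@@H]1CN)[O-:11].[c:2]1(=[O:10])cccc[nH:3]1>>c1cc(O[C@:4]([OH:11])([N:7]2[C@H](C[C@@H]([C@@H](N)CC2)O[C@@H]2[C@H](N)[C@H]([C@H](O)[C@H](O2)CN)O)CN)C)ccc1.[c:2]1([n:3]cccc1)[OH:10]`. What happens here is a proton relay via 2-pyridone which converts a zwitterionic tetrahedral adduct into the neutral one.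

Start with what the drawn structures require. On the substrate N7-H7 breaks, and on the pyridone N3-H3 breaks. O11-H3 forms between the pyridone's hydrogen and the substrate's oxygen, and H7-O10 forms in the opposite sense. C4 carries a methyl group, a phenoxy group, the ring nitrogen N7 and O11. In the substrate N7 bears the formal positive charge and O11 the formal negative one; in the products both are formally neutral. In the pyridone N3 stands next to C2, and C2 carries O10, so the hydrogen that departs and the hydrogen that arrives use atoms one carbon apart.

Two questions are open. Do the two hydrogens stand equally placed between their partners at the transition state? And how high is the barrier for this exchange?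

The two breaking bonds show N7-H7 of length 1.04 Å at the start of the path and an N3-H3 distance of 1.04 Å at the reactant end. On the oxygen side of the saddle point, H7-O10 in the transition state, 1.52 Å, is longer than O11-H3, 1.15 Å. On the nitrogen side, N7-H7 at the saddle point, 1.09 Å, is shorter than N3-H3, 1.36 Å.

Here the bond orders are Wiberg values, taken from GFN2-xTB. H3 has O11-H3 with a bond order of 0.52 in the transition state and N3-H3 with a bond order of 0.35. H7 has H7-O10 with a bond order of 0.17 and N7-H7 with a bond order of 0.71.

What do the heavy atoms next to these hydrogens show? C4 has C4-O11 with a bond order of 1.15 and N7-C4 with a bond order of 0.80. C2 has O10-C2 with a bond order of 1.39.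

The energies come next. Both energies and geometries are those of OrbMol v2 (a neural network potential). Barriers count from the starting minimum, as gas-phase electronic energy, except where stated; in that minimum the molecules lie together as a single complex. The step has a barrier of 4.7 kcal/mol. It comes out with a reaction energy of -0.8 kcal/mol, from one end of the path to the other, with the products still together as one complex. The barrier comes from a single starting conformer. The potential approximates ωB97M-V in def2-TZVPD. To match DFT on like steps, the energy of the saddle point was lowered by three tenths of a kcal/mol.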